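What did the forecaster have to go on? Only the drawn structures, the bonds marked as changing, the method and the medium. It had no energy, no length and no bond order from any calculation.

What do the structures show? The reactant is `N[C@@H:9]([CH:7]=O)[CH2:3][CH3:6]`. C9 bears the amino group, the formyl carbon C7 and the methylene carbon C3, and C3 bears the methyl carbon C6. The products are `N[CH:9]=[CH2:3]` and `O=[CH:7][CH3:6]`. Between these pictures C3-C6 breaks, C9-C7 breaks, and C6-C7 forms as a new bond. C9-C3 rises to a double bond. The four carbon atoms C6, C3, C9 and C7 make up the ring of reacting atoms at the saddle point.

How high did the forecaster think the barrier would be? The forecaster reasoned that a saturated carbon cannot bridge two centres in the manner of a hydrogen atom. It reasoned that the methyl group would have to invert or sit between two stretched partial bonds, so the climb should exceed that of a usual hydrogen transfer of this type. The forecaster thought that the amino group on C9 and the carbonyl group at C7 would take only a little off that cost.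

Where did it place the transition state, and how long did it think the partial bonds would be? The forecaster argued that two closed-shell products should keep the reaction from being strongly uphill, so the transition state was expected to be central. Both bonds to the migrating methyl carbon were expected to be stretched, and the forming C6-C7 was expected to be the longer of the two.

Whose numbers come next? The RGD1 data set gives the energies, at B3LYP-D3/TZVP; ours, on the set's geometries, are the bond orders and charges, at B3LYP-D3(BJ)/def2-SVP; the set assigned the saddle point to this reaction with a trained classifier, and it reports no path followed from it at a DFT level. On the convention of the energies: barriers are counted from the reactant as the data set optimised it on its own; unless something else is named they are given in electronic energy, in the gas phase, at B3LYP-D3/TZVP.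

What does the saddle point look like? The calculation gives lengths of 2.00 Å for C6-C7 and 1.74 Å for C9-C7 and 2.27 Å for C3-C6 at the transition state. The forecast that the forming C6-C7 would be longer than the breaking C3-C6 does not hold. A word on terms: by bond order is meant the Wiberg bond order in the IAO basis, by charge the IAO charge, at B3LYP-D3(BJ)/def2-SVP on the data set's geometries. The methyl carbon is held there by C3-C6 with a bond order of 0.31 at the transition state and C6-C7 with a bond order of 0.48. The other breaking bond appears as C9-C7 with a bond order of 0.60, and the bond between the two carbons of the enamine as C9-C3 with a bond order of 1.18.

How far has each bond changed? On the bond that releases the methyl group: C3-C6 stands at 70% of its change in bond order. On the other two: C6-C7 stands at 47% of its change in bond order, and C9-C7 stands at 37% of its change in bond order. Over the whole set, on average the three forming and breaking bonds stand at 51% of their change in bond order.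

Where does the charge sit? The calculation gives C6 with a charge of -0.47 e and C7 with a charge of 0.21 e.

How high is the climb? The calculation gives a barrier in electronic energy at B3LYP-D3/TZVP in the gas phase (above the reactant as the data set optimised it on its own) that comes to 89.7 kcal/mol. For the two sides it gives a 16.9 kcal/mol reaction energy in electronic energy at B3LYP-D3/TZVP in the gas phase (between the molecules of the two sides, each as the data set optimised it on its own). The way back has a 72.8 kcal/mol reverse barrier in electronic energy at B3LYP-D3/TZVP in the gas phase (above the separate products, each as the data set optimised it on its own).

What became of each item? On the barrier: the blind forecast of 78.0 kcal/mol for the barrier in electronic energy at B3LYP-D3/TZVP in the gas phase (above the reactant as the data set optimised it on its own) lies 11.7 kcal/mol under the calculated value. On the position of the transition state: the blind forecast that the transition state would be central holds: the transition state is central. On the forming bond: the blind forecast of 2.15 Å for C6-C7 at the transition state is 0.15 Å longer than the calculated value and counts as a hit. On the bond that breaks at the methyl carbon: the forecast of 2.05 Å for C3-C6 is 0.22 Å shorter than the calculated value.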